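How far can someone get with this reaction from the structures alone, and how far off does that leave them?

Begin with what the forecaster could see, and what not. It had the structures, the bonds that change, the level, the medium and the questions to answer; it had no number from the calculation. Here is the drawing it worked from: `C[Si](C)(C)O/[CH:4]=[CH:8]/[O:6][CH2:5]/[CH:7]=[CH:3]\C>>C[Si](C)(C)O[C@H:4]([C@H:3](C)[CH:7]=[CH2:5])[CH:8]=[O:6]`.

The step drawn here, read from left to right, is a Claisen-type [3,3]-sigmatropic rearrangement of an allyl vinyl or allyl aryl ether, sulfide or amine.

Read the drawing atom by atom. In the reactant a trimethylsilyl ether oxygen sits on C4, and C4 is double-bonded to C8. C8 carries O6, O6 is joined to C5, C5 is joined to C7, and C7 is double-bonded to C3, which bears a methyl group. These six atoms, C4, C8, O6, C5, C7 and C3, are the chain that closes into a ring at the transition state. The new bond C4-C3 forms and O6-C5 breaks. C8-O6 rises to a double bond, the carbonyl of the aldehyde in the product, and C5-C7 rises to a double bond, the terminal vinyl group of the product. C4-C8 and C7-C3 each drop to a single bond. In the product C4 and C3 are neighbouring stereocentres: C4 keeps the silyloxy group and C3 keeps the methyl.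

The forecaster reasoned that the silyloxy group on C4 would act as a donor on a carbon of the forming bond. It argued that such a donor should raise the electron density at the vinyl end and should bring the barrier somewhat below that of the unsubstituted parent. The forecaster judged that the methyl on C3 would be a mild brake. The forecaster expected a structure that would be loose and somewhat dissociative. It reasoned that the breaking carbon-oxygen bond should be well stretched at the transition state, while the forming carbon-carbon bond should still be long. The forecaster concluded that the two bonds should be about equally far along, and it judged the transition state central.

Now to the calculation, one item at a time. What follows is electronic energy with zero-point energy at ωB97M-V/def2-TZVP on geometries from B3LYP-D3(BJ)/def2-SVP in the gas phase, with each barrier counted from the reactant at its lowest located minimum, wherever nothing else is named. The step faces a barrier that comes to 27.4 kcal/mol above the reactant at its lowest located minimum, in electronic energy with zero-point energy at ωB97M-V/def2-TZVP//B3LYP-D3(BJ)/def2-SVP in the gas phase. The blind forecast of 26.0 kcal/mol for the barrier in electronic energy with zero-point energy above the reactant at its lowest located minimum at ωB97M-V/def2-TZVP//B3LYP-D3(BJ)/def2-SVP in the gas phase was 1.4 kcal/mol too low, which counts as a hit. For the step as a whole there is a -20.6 kcal/mol reaction energy between the reactant and the product, each at its lowest located minimum, in electronic energy with zero-point energy at ωB97M-V/def2-TZVP//B3LYP-D3(BJ)/def2-SVP in the gas phase.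

The transition state is a true saddle point, with a single imaginary frequency of 366i cm-1. Its six ring atoms lie roughly as in the chair form of cyclohexane.

The forming bond comes next. The optimised structure has a C4-C3 distance of 2.42 Å at the transition state, against a C4-C3 distance of 1.55 Å at the product end of the path. The blind forecast of 2.25 Å for C4-C3 at the transition state was 0.17 Å too short. Turn now to the breaking bond. Here the calculation has an O6-C5 distance of 1.43 Å at the reactant end of the path and an O6-C5 distance of 1.99 Å at the transition state. The forecast of 1.95 Å for O6-C5 was 0.04 Å too short, which counts as a hit.

The charges are IAO charges and the bond orders are of Wiberg's kind, in the IAO basis, at B3LYP-D3(BJ)/def2-SVP. How far has each bond come by the transition state? The two bonds that form and break have C4-C3 with a bond order of 0.25 at the transition state and O6-C5 with a bond order of 0.39. The rest of the ring has C8-O6 with a bond order of 1.42 and C5-C7 with a bond order of 1.42. Beside them stand C4-C8 with a bond order of 1.42 and C7-C3 with a bond order of 1.50. The oxygen of the breaking bond shows O6 with a charge of -0.35 e at the reactant end of the path and O6 with a charge of -0.42 e at the transition state. The carbon at the other end of that bond shows C5 with a charge of -0.04 e at the reactant end of the path and C5 with a charge of -0.15 e at the transition state.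

In terms of progress, C4-C3 has made 27% of its change in bond order, and O6-C5 has made 59% of its change in bond order. That puts O6-C5 ahead of C4-C3, against the forecast that the two bonds would be about equally far along. The structure has a synchronicity of 0.63 at the transition state. As for the course of the path, the path has a single stage. And the sequence: along the path O6-C5 changes before C4-C3. At the saddle point itself, of the stretching of the two forming and breaking bonds in the imaginary mode, O6-C5 makes up 62%.

That leaves the look of the transition state as a whole. The two forming and breaking bonds have made 43% of their change in bond order on average at the transition state. The blind forecast that the transition state would be central holds: this is a central transition state.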